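Which bonds have to be made and broken, and between which labelled atoms, in `CCOC(=O)[C:5](=[CH2:4])[C:6](C(=O)OC)=[N+:1]=[N-:8]>>CCOC(=O)[C:5]1=[C:6](C(=O)OC)[N:1]=[N:8][CH2:4]1`?

The step drawn here, read from left to right, is a 1,5-electrocyclisation of a vinyldiazo compound to a 3H-pyrazole.

C4-N8 is the new bond on the product side. No atom leaves its partner, and no bond breaks outright. C4-C5 drops to a single bond, and C5-C6 rises to a double bond.

The molecule on the left is an open chain. C4 is its methylene end, doubly bonded to C5. C5 carries the ethyl ester group and a single bond to C6, and C6 carries the methyl ester group. C6 is also the carbon of the diazo unit: it is doubly bonded to N1, and N1 is doubly bonded to the terminal nitrogen N8. N1 bears the formal positive charge and N8 the formal negative charge.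

The molecule on the right is a five-membered ring with no formal charges. In it, C4 stands between C5 and N8, N8 is doubly bonded to N1, and N1 is singly bonded to C6.

The geometries come from B3LYP-D3(BJ)/def2-SVP and stay the same at both levels; a reaction energy is the difference between the reactant and the product, each at its lowest located minimum; all energies are electronic energies in the gas phase. This step's reaction energy reads -0.6 kcal/mol at M06-2X/def2-TZVP and -5.5 kcal/mol at ωB97M-V/def2-TZVP; the shift is -4.9 kcal/mol. Among the 97 steps counted for this class, the median shift is -3.8 kcal/mol, with eight of ten between -4.5 kcal/mol and -3.5 kcal/mol; this step is among those counted and lies under that span. For a further step of this class, take 3.8 kcal/mol off its reaction energy at M06-2X/def2-TZVP to estimate the one at ωB97M-V/def2-TZVP; 0.7 kcal/mol is the margin, as far as that span reaches from the median; it is the shift's spread that the margin measures: how near either level comes to the true value is another matter. On this step: -0.6 kcal/mol less 3.8 kcal/mol gives -4.4 kcal/mol, against -5.5 kcal/mol at ωB97M-V/def2-TZVP, a gap of 1.1 kcal/mol, outside the margin.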